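`N/[C:2](O)=[C:9](/N)[CH2:8][CH:7]=O`

The step asks for one new bond and the loss of one old bond: C2-C7 forms and C8-C7 breaks. In the reactant `N/[C:2](O)=[C:9](/N)[CH2:8][CH:7]=O` the aldehyde carbon C7 hangs on the methylene carbon C8, which is in turn attached to C9, and C9 is doubly bonded to C2. C2 carries an amino and a hydroxyl group, C9 an amino group. In the product `N[C:2](O)([CH:7]=O)[C:9](N)=[CH2:8]` the formyl group stands on C2. Within the drawn structures C2-C9 drops to a single bond and C8-C9 rises to a double bond, so C8 ends as a terminal methylene. The formyl carbon thus travels from one end of a three-carbon unit to the other while the double bond moves the opposite way. At the saddle point the reacting atoms C2, C9, C8 and C7 form a ring of four atoms.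

The saddle point and the minima on both sides of it were optimised at B3LYP-D3(BJ)/def2-SVP in the gas phase; each further level enters as a single point on those geometries. What this case allows one to ask is limited and specific. How high is the barrier at the geometry's own level? What do the other three levels return for the same climb? And how does the energy of reaction come out at each of them?

A convention is needed before any value: energies are given in electronic energy at B3LYP-D3(BJ)/def2-SVP in the gas phase, unless something else is named, and a barrier is counted from the minimum at the reactant end of the path.

For the migration of the formyl group, on the geometries optimised at B3LYP-D3(BJ)/def2-SVP, the saddle point's and those of the minima on both sides, the barrier in electronic energy above the minimum at the reactant end of the path in the gas phase comes to 35.8 kcal/mol at B3LYP-D3(BJ)/def2-SVP, 36.6 kcal/mol at B3LYP/def2-SVP, 35.2 kcal/mol at M06-2X/def2-TZVP and 35.0 kcal/mol at ωB97M-V/def2-TZVP.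

The reaction energies are taken in the same order of levels. The geometry's own level yields a reaction energy in electronic energy between the minima at the two ends of the path at B3LYP-D3(BJ)/def2-SVP in the gas phase that comes to -4.4 kcal/mol. With the dispersion term left out, the calculation gives a reaction energy in electronic energy between the minima at the two ends of the path at B3LYP/def2-SVP//B3LYP-D3(BJ)/def2-SVP in the gas phase that comes to -3.4 kcal/mol. Next comes a reaction energy in electronic energy between the minima at the two ends of the path at M06-2X/def2-TZVP//B3LYP-D3(BJ)/def2-SVP in the gas phase that comes to -4.4 kcal/mol. The fourth level returns a reaction energy in electronic energy between the minima at the two ends of the path at ωB97M-V/def2-TZVP//B3LYP-D3(BJ)/def2-SVP in the gas phase that comes to -4.9 kcal/mol.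

There remain the shifts of the barrier against the geometry's own level, which apply to this saddle point alone. Set against B3LYP-D3(BJ)/def2-SVP, B3LYP/def2-SVP//B3LYP-D3(BJ)/def2-SVP moves the barrier, counted from the minimum at the reactant end of the path, by 0.8 kcal/mol, which counts as about the same, both in electronic energy in the gas phase. Set against B3LYP-D3(BJ)/def2-SVP, M06-2X/def2-TZVP//B3LYP-D3(BJ)/def2-SVP moves the barrier, counted from the minimum at the reactant end of the path, by 0.6 kcal/mol, which counts as about the same, both in electronic energy in the gas phase. Set against B3LYP-D3(BJ)/def2-SVP, ωB97M-V/def2-TZVP//B3LYP-D3(BJ)/def2-SVP moves the barrier, counted from the minimum at the reactant end of the path, by 0.8 kcal/mol, which counts as about the same, both in electronic energy in the gas phase.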